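What would someone seeing only the two drawings think first? The forecaster thought of a four-membered ring that should open while a hydrogen shifts and a new ring closes. The reactant is `C[C@H]1CN[C@H]1C#N`, with labels `C1N[C@@H:5]([C:2]#[N:4])[C@H:9]1[CH3:8]`. The product is `C1=CNCCCN=1`, with labels `C1N[CH:5]=[C:2]=[N:4][CH2:8][CH2:9]1`.

Which bonds must change? In the reactant C9 is a ring carbon that bears the methyl carbon C8, and its ring neighbour C5 bears the cyano group made of C2 and N4. Between the two drawings C9-C5 breaks and C8-H8 breaks. C9-H8 forms and C8-N4 forms. The product is a seven-membered ring in which C5, C2 and N4 stand as a cumulated unit.

How high did the forecaster expect the barrier to be? The forecaster reasoned that four bonds would have to change at once. It reasoned that the hydrogen would have to shift between two neighbouring carbons in a tight arrangement of three centres. The forecaster judged that nothing polar and no conjugated array would support such a shift. The barrier should therefore stand above the range of ordinary thermal pericyclic steps, in the forecaster's view.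

What look did it expect of the transition state? The forecaster assumed that the product would lie above the reactant in energy. It reasoned that the transition state should therefore be late. The hydrogen was expected to sit closer to C9 than to C8, with the breaking bond to C8 expected to be stretched.

Whose numbers come next?

The data set of Grambow, Pattanaik and Green reports no path followed down from this saddle point; it checked that the motion of the imaginary mode fits the bonds that change. The saddle point and the energies at B97-D3/def2-mSVP are the set's: enthalpies in the gas phase, each side as the set optimised it. Ours, at B3LYP-D3(BJ)/def2-SVP on the set's geometries, are the bond orders (Wiberg, IAO basis), the IAO charges and any energy named at that level.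

Where do the four bonds stand at the saddle point? The reacting atoms form a ring of six atoms there, and the calculation gives 1.28 Å for C9-H8 and 2.43 Å for C8-N4 and 1.40 Å for C8-H8 and 2.36 Å for C9-C5 at the transition state. For the hydrogen's old bond the reference is a C8-H8 distance of 1.10 Å in the reactant. For its new bond the reference is a C9-H8 distance of 1.10 Å in the product. The motion at the saddle point has a single imaginary frequency of 1139i cm-1.

How far has each bond changed in that one picture? For the two bonds to hydrogen, C8-H8 has made 59% of its change in bond order at the transition state, and C9-H8 has made 53% of its change in bond order. For the two bonds between heavy atoms, C9-C5 has made 75% of its change in bond order, and C8-N4 has made 23% of its change in bond order. On the two forming bonds: at the transition state, C9-H8 is further along than C8-N4. Over all four, the four forming and breaking bonds have made 53% of their change in bond order on average at the transition state.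

What of the cyano group? The calculation gives C2-N4 with a bond order of 2.50 and C5-C2 with a bond order of 1.38.

Where does the charge sit? The calculation gives C5 with a charge of -0.04 e in the reactant and N4 with a charge of -0.23 e. Beside these stand C5 with a charge of -0.23 e at the transition state and N4 with a charge of -0.35 e.

How high is the saddle point? The calculation gives a barrier above the reactant that comes to 76.5 kcal/mol. For the two sides it gives a reaction energy that comes to 20.9 kcal/mol. The way back has a reverse barrier above the product that comes to 55.6 kcal/mol.

What became of each item of the forecast? On the barrier: the blind forecast of 78.0 kcal/mol for the barrier was 1.5 kcal/mol too high, which counts as a hit. On the forming bond to hydrogen: the blind forecast of 1.35 Å for C9-H8 at the transition state was 0.07 Å too long, which counts as a hit. On the breaking bond to hydrogen: the forecast of 1.42 Å for C8-H8 was 0.02 Å too long, which counts as a hit. On the position of the saddle point: the blind forecast that the transition state would be late does not hold: this is a central transition state.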